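How far apart do the two calculated barriers of this step lie, and what do I allow for on a next step of its kind?

Start with the groups on the reacting atoms, in the step drawn as `O=[C:4](C[C:3](O)=[O:2])[CH2:7][NH2:8]>>O=[C:4]1C[C:3]1(O)[OH:2].[NH:8]=[CH2:7]`. The steps of one class all share one pattern of changing bonds between the same elements; in this step a carbon-carbon bond forms, a hydrogen-oxygen bond forms, a carbon-carbon bond breaks, a hydrogen-nitrogen bond breaks, a carbon-nitrogen single bond becomes a double bond and a carbon-oxygen double bond becomes a single bond; the members are steps that start from one molecule, taken from a public data set and computed anew. The class takes in which changing bonds share an atom and leaves out all else in a structure; in size the members go up to 10 non-hydrogen atoms.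

The reactant is a carboxylic acid with a ketone in its chain. C3 is the acid carbon: it carries a hydroxyl group and the doubly bonded O2. C4 is the ketone carbon, and a methylene group links it to C3. On the other side of C4 stands C7, another methylene group, which carries the amino group. The nitrogen of that group is N8, and H8 is one of its two hydrogens. In the step, C7-C4 breaks and N8-H8 breaks, while C3-C4 forms and O2-H8 forms, which places H8 on O2. C7-N8 rises to a double bond, and C3-O2 drops to a single bond. At the saddle point the reacting atoms form a ring of six atoms. One product holds a new ring of three carbons, C3, C4 and the methylene carbon between them: it is a cyclopropanone, and C3 now bears two hydroxyl groups. The other product is methanimine, with two hydrogens on C7 and one on N8.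

Both barriers are electronic energies in the gas phase, counted from the minimum at the reactant end of the path, on geometries from B3LYP-D3(BJ)/def2-SVP. At B3LYP/def2-SVP this step's barrier is 93.6 kcal/mol, at B3LYP-D3(BJ)/def2-SVP 92.3 kcal/mol: a move by -1.3 kcal/mol. Among the 60 steps of its class computed alike the median move is -0.8 kcal/mol; between -2.0 kcal/mol and +0.3 kcal/mol lie eight of ten: this step lies inside that span. The class moves by -0.8 kcal/mol in the median, by less than its allowance; on a single step the median may help or not; for a next step of this class computed alike, add the class's median to its barrier at B3LYP/def2-SVP and allow 1.2 kcal/mol either way for the barrier at B3LYP-D3(BJ)/def2-SVP: the sum lay that near in eight of ten or more of the steps counted. This step itself: 93.6 kcal/mol at B3LYP/def2-SVP against 92.3 kcal/mol at B3LYP-D3(BJ)/def2-SVP, 1.3 kcal/mol apart; with the median added 92.8 kcal/mol, 0.5 kcal/mol apart: within the allowance. This step is itself among the 60 steps counted.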